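The step is drawn as `C/[C:2]([CH3:9])=[C:4](\c1ccco1)[CH:1]=[O:5]>>C[C:2](=[CH2:9])/[C:4](c1ccco1)=[CH:1]\[OH:5]`. The step drawn here, read from left to right, is a [1,5] sigmatropic shift of hydrogen from a methyl group, cis to the carbonyl group, to the oxygen of an enone or enal, giving a dienol. H9-O5 has to be made and H9-C9 has to be broken: H9 passes from C9 to O5. In the reactant `C[C:2]([CH3:9])=[C:4]([CH:1]=[O:5])c1ccco1`, C2 and C4 are joined by a double bond. C2 carries two methyl groups: one is C9, which bears H9 and two further hydrogens, and the other is an unlabelled carbon. C4 carries the formyl carbon C1, whose double bond is to O5, and a furan ring, attached through the ring carbon next to the ring oxygen. Across the C2-C4 double bond, C9 stands cis to C1 and the unlabelled methyl group cis to the furan ring. In the product `[CH2:9]=[C:2](C)/[C:4](=[CH:1]\[OH:5])c1ccco1`, O5 bears the former H9 as a hydroxyl group on C1, and C9 is a methylene end on C2. C9-C2 rises to a double bond and C4-C1 rises to a double bond. C2-C4 drops to a single bond and C1-O5 drops to a single bond. Across the new C4-C1 double bond, O5 stands cis to C2. Each barrier stands above the reactant at its lowest located minimum; nothing was optimised in a solvent model: the gas-phase geometries are kept, and the energy in such a model is computed on them as they are; the barriers told here are electronic energies, all at B3LYP-D3(BJ)/def2-SVP. For this step a barrier of 25.0 kcal/mol in the gas phase stands beside one of 25.8 kcal/mol in a conductor-like polarizable continuum model of acetonitrile; that makes a shift of +0.8 kcal/mol. With 169 steps of this class counted, the shifts centre on a median of +1.1 kcal/mol, with eight of ten inside +0.7 kcal/mol to +1.5 kcal/mol; this step is one of the counted; it lies within that span. Turning to a further step of this class, the class's rule gives that step's barrier in the conductor-like model of acetonitrile as the one in the gas phase plus 1.1 kcal/mol, in most cases within 0.4 kcal/mol, the farthest that the span runs from its median; such a margin leaves the continuum model's own error aside. Carried out on this step, the rule gives 25.0 kcal/mol plus 1.1 kcal/mol, that is 26.1 kcal/mol; in the conductor-like model of acetonitrile the calculation finds 25.8 kcal/mol, a distance of 0.3 kcal/mol, inside the margin; with nothing added the gap would be 0.8 kcal/mol.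

How often such an estimate holds was counted on some computed cases of the class; for further cases it may hold less often.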